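The bonds to be made and broken all sit in one drawing: `C1CC1[C:8]#[N+:3][O-:6].CO/[CH:4]=[CH:7]/C=O>>CO[C@H:4]1[O:6][N:3]=[C:8](C2CC2)[C@@H:7]1C=O`. As drawn, from left to right, this step is a 1,3-dipolar cycloaddition of a nitrile oxide to an alkene.

Two bonds have to be made: C8-C7 and O6-C4. Nothing has to be cut apart outright: every pair of atoms joined on the left is still joined on the right. The change in the old bonds is a change of order. C8-N3 drops to a double bond, and C7-C4 drops to a single bond. O6-N3 is drawn as a single bond on both sides of the arrow.

Reading it the way I read any scheme, I start with what changes and then check what rides along. The nitrile oxide `C1CC1[C:8]#[N+:3][O-:6]` is a chain of three atoms, C8, N3 and O6, with a triple bond from C8 to N3, a formal plus charge on N3 and a formal minus charge on O6. C8 carries a cyclopropyl group, a three-membered carbon ring that has no labels and comes through the reaction as drawn on the left.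

The other partner, `CO/[CH:4]=[CH:7]/C=O`, has its double bond between C4 and C7, and each of these carbons carries one hydrogen. C4 carries a methoxy group, attached through its oxygen. C7 carries a formyl group, so the aldehyde carbonyl stands right next to the double bond.

The labels show how the ends pair up. C8, the carbon end of the chain, bonds to C7, the alkene carbon with the formyl group. O6, the oxygen end, bonds to C4, the alkene carbon with the methoxy group. At the saddle point the reacting atoms form a ring of five atoms.

The product `CO[C@H:4]1[O:6][N:3]=[C:8](C2CC2)[C@@H:7]1C=O` holds a five-membered ring, running O6, N3, C8, C7, C4 and back to O6. C4 now bears O6, the methoxy group and one hydrogen, all on one carbon. C7 bears the formyl group and one hydrogen. C8 bears the cyclopropyl group and keeps its double bond to N3. The product is drawn with formal charges nowhere, and C4 and C7 are drawn as stereocentres.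

Energies are electronic, at B3LYP-D3(BJ)/def2-SVP in the gas phase, counted from the complex of the two partners; how far a bond has come means the share made of its change in Wiberg bond order between the path's two ends. 14.7 kcal/mol up to the saddle point, -28.7 kcal/mol from end to end of the path. At the saddle point C8-C7 measures 2.18 Å (bond order 0.29) and O6-C4 measures 2.27 Å (bond order 0.23). On the mean the two forming bonds have come 27% of their way at the saddle point; the 1,461 steps of its class computed alike show a median of 26%, eight of ten between 21% and 31%: this step lies inside that span. Halved at the median of their reaction energies, -34.6 kcal/mol, these steps show a median of 24% at the saddle points of the more downhill half and of 29% in the other half: in this class the bonds have come less far at the saddle points of the more downhill steps; this step is of the less downhill half. Its class beside two others computed alike, in the order of their median reaction energies; each gives that median and the median of how far the bonds have come at the saddle points: this step's own class, 1,461 steps: -34.6 kcal/mol, 26%; 209 steps of the kind a four-electron ring opening of a 2H-oxete: -27.6 kcal/mol, 48%; 49 steps of the kind a loss of carbon monoxide from a pyrrole-2,3-dione to an imidoylketene: +39.7 kcal/mol, 75%. A next step of this step's class has 5 points to allow for around the class's median: eight of ten or more of its steps keep within that; less far the more downhill that next step is. For steps of this kind the more reliable ωB97M-V/def2-TZVP puts the reaction energy about 10 kcal/mol lower than B3LYP-D3(BJ)/def2-SVP does, which would make it about -39 kcal/mol for this step. At ωB97M-V/def2-TZVP the median reaction energy for this step's class would be about -45 kcal/mol in place of -34.6 kcal/mol. At ωB97M-V/def2-TZVP the median reaction energy for the loss of carbon monoxide from a pyrrole-2,3-dione to an imidoylketene would be about +31 kcal/mol in place of +39.7 kcal/mol.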